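How does this four-membered lactone ring come apart, and how high is the barrier?

Look at the drawn step, `O=[C:4]1[CH2:7][C@:5](c2ccccc2)(c2ccccc2Cl)[O:9]1>>O=[C:4]=[O:9].Clc1ccccc1[C:5](c1ccccc1)=[CH2:7]`, and take the groups around the ring one at a time. The ring of the reactant holds four atoms: C4, C7, C5 and O9. C4 is the carbonyl carbon of the lactone, and it carries a doubly bonded oxygen outside the ring. Its two ring neighbours are C7 and the ring oxygen O9. C7 is a methylene group standing between C4 and C5. C5 bears no hydrogen: its four neighbours are C7, O9, a phenyl ring and an ortho-chlorophenyl ring, and that makes it a stereocentre. The chlorine stands on the aryl carbon next to the one bonded to C5.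

Now compare the two sides of the arrow. On the right stand two molecules, carbon dioxide, `O=[C:4]=[O:9]`, and the alkene `[CH2:7]=[C:5](c1ccccc1)c1ccccc1Cl`. The carbon dioxide holds C4, its outer oxygen and O9. The alkene holds C7, C5 and both aryl rings. To get there, C7-C4 breaks and C5-O9 breaks. These two ring bonds share no atom, so the ring is cut across into two pairs of atoms. The other two ring bonds remain: C7-C5 rises to a double bond, and O9-C4 rises to a double bond. No pair of atoms that starts unbonded ends up bonded. None of the bonds in the two aryl rings changes, and neither does the bond to chlorine. In the alkene C5 has three neighbours, with a double bond to C7, and it is a stereocentre no more.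

So how high is the barrier for this step?

Energies are electronic, at B3LYP-D3(BJ)/def2-SVP; the barrier is counted from the minimum at the reactant end of the path; each number in a solvent rests on single points at the gas-phase geometries and is set against the gas phase; 0.5 kcal/mol or less counts as about the same. The calculation finds a barrier of 28.5 kcal/mol in the gas phase for this step. In the conductor-like model acetonitrile lowers the barrier by 6.2 kcal/mol and toluene lowers it by 3.1 kcal/mol. In SMD acetonitrile lowers the barrier by 5.0 kcal/mol and toluene lowers it by 2.4 kcal/mol. Between the conductor-like model and SMD the barrier differs most for acetonitrile: by 1.2 kcal/mol, SMD's being the higher. Charges are IAO charges. The labelled atoms are the ring atoms of the reactant as drawn, the carbonyl carbon C4, the methylene carbon C7, the diaryl carbon C5 and the ring oxygen O9, and at them C7-C4 and C5-O9 break and C7-C5 and O9-C4 rise to double bonds. Signs aside, the labelled atoms bear 0.23 e more charge at the transition state than at the reactant end of the path. Of every 100 of the 2,962 steps computed alike whose labelled atoms bear over 0.10 e more charge, signs aside, at the transition state, acetonitrile in the conductor-like model lowers the barrier in 71, leaves it about the same in 20 and raises it in 9: this step is one of the 71 with the lower barrier; in SMD acetonitrile lowers this step's barrier. With the geometries unchanged, a better level, ωB97M-V/def2-TZVP, gives this step a gas-phase barrier of 36.3 kcal/mol.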